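Notes to self, groups at the reacting atoms in `[CH2:3]=[N+:5]=[N-:2].C/[CH:4]=[CH:7]/Sc1ccccc1>>C[C@H:4]1[N:2]=[N:5][CH2:3][C@@H:7]1Sc1ccccc1`: C4 carries a methyl group and one hydrogen, C7 carries one hydrogen and the sulfur of a phenylthio group, and C3 is a bare methylene end with two hydrogens. The step drawn here, read from left to right, is a 1,3-dipolar cycloaddition of a diazo compound to an alkene.

The left side has two molecules. `[CH2:3]=[N+:5]=[N-:2]` is diazomethane, a chain of three atoms, C3, N5 and N2, with a formal plus charge on N5 and a formal minus charge on N2. `C/[CH:4]=[CH:7]/Sc1ccccc1` is an alkene with its double bond between C4 and C7, drawn with the methyl group and the sulfur on opposite sides of that bond. The right side has one molecule, `C[C@H:4]1[N:2]=[N:5][CH2:3][C@@H:7]1Sc1ccccc1`, a neutral five-membered ring of C3, N5, N2, C4 and C7, with the two nitrogens next to each other. Two bonds are new: C3-C7 forms between the methylene end and the sulfur-bearing carbon, and N2-C4 forms between the terminal nitrogen and the methyl-bearing carbon. C3-N5 drops to a single bond, and C7-C4 drops to a single bond. The formal charges on N5 and N2 are gone on the right. C4 and C7 are drawn as stereocentres of the ring, each with its configuration specified.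

The comparison is of electronic energies in the gas phase; the geometries come from B3LYP-D3(BJ)/def2-SVP and stay the same at both levels; reaction energies are differences between the separate, relaxed molecules of the two sides. From B3LYP/def2-SVP to B3LYP-D3(BJ)/def2-SVP this step's reaction energy goes from -23.4 kcal/mol to -32.3 kcal/mol: a shift of -8.9 kcal/mol. For this class (719 counted steps), the same change of level shifts the reaction energy by -7.8 kcal/mol in the median, by -9.7 kcal/mol to -6.3 kcal/mol in eight of ten; among those counted, this step lies inside that span. As to a further step of the class, the estimate of the reaction energy at B3LYP-D3(BJ)/def2-SVP is the value at B3LYP/def2-SVP less 7.8 kcal/mol, with a margin of 1.9 kcal/mol, as far as that span reaches from the median; that margin is on the change of level alone. This step by the rule: -23.4 kcal/mol less 7.8 kcal/mol comes to -31.2 kcal/mol; the calculation at B3LYP-D3(BJ)/def2-SVP has -32.3 kcal/mol; the two values lie 1.1 kcal/mol apart, inside the margin.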